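Start with what stays put: every bond, the benzene ring with its benzoylamino group, the sulfone ring fused to it, and the piperidine ring all come through this step untouched. Here is the molecule, drawn once for both ends: `O=S1(=O)c2ccc(NC(c3ccccc3)=O)cc2[CH:2]=[C:5]1[C:1]([N:6]1[CH2:4]CCC[CH2:3]1)=[O:7]`. Behind the geometries and energies stands OrbMol v2, a neural network potential. Now read the drawing around the moving part. The carbonyl carbon C1 carries O7 and is bonded to C5 of the sulfone ring and to N6, and N6 holds the piperidine carbons C3 and C4. The step is a turn about the carbon-nitrogen bond of a tertiary amide. Look at what sits on that bond: an oxygen and a ring carbon at one end, the two arms of the piperidine ring at the other.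

The drawing leaves some questions open. Which arm faces O7 at each end? What happens to N6 on the way up? Does the neighbouring bond stay still? Take the arms first. C3 and C4 trade places: C3 is on the side of O7 at the outset, C4 at the finish. C3 and C4 are alike in the drawing, so any gap between the ends comes from the shape of the rest. How far does each arm travel? The torsion angle O7-C1-N6-C3 passes from about 5° at the outset to 64° at the top and to about 160° at the finish. The dihedral angle O7-C1-N6-C4 goes from about -160° at the outset to -64° at the top and to about -5° at the finish. At the top C3 and C4 straddle the carbonyl plane and lean toward O7.

What about the axis itself? At the outset C1-N6 is 1.35 Å, at the top 1.42 Å, at the finish 1.35 Å. At the top C1-O7 comes to 1.20 Å; it is 1.22 Å at the outset and 1.22 Å at the finish. And the nitrogen? At the outset the sum of the three bond angles at N6 is 358°, at the top about 335°, at the finish 358°. Now the neighbouring bond. C5-C1 turns as well on the way. The tilt about C5-C1, counted from flat, goes from about 50° at the outset to about 0° at the top and to about 50° at the finish. At the outset C1-C5 is 1.50 Å, at the top 1.48 Å, at the finish 1.50 Å.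

That settles the shape at all three points, and the energies come next. The potential was trained to match ωB97M-V in def2-TZVPD. What does the climb cost? Gas-phase electronic energy is meant, counted from the first minimum, except where stated. From there you pay a climb of 11.9 kcal/mol in electronic energy to the saddle point, and the step carries 11.7 kcal/mol as the free energy of activation at 298 K (Grimme's treatment of low modes). A single initial conformer underlies the barrier. Does the step end where it began in energy? End minus start comes to 0.1 kcal/mol in electronic energy, and the two count as level. In free energy at 298 K the end lies at 0.1 kcal/mol against the start. One last route deserves a word. Just one of the two paths over the top was calculated.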